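Notes to self on what "the barrier" means for one saddle point. The step: `COc1cccc([C:9]#[CH:8])c1.C1CO[BH:6]O1>>COc1cccc([C:9](=[CH2:8])[B:6]2OCCO2)c1`. C9 carries the benzene ring, and the methoxy group stands meta to that alkyne carbon on the ring. C8 is the terminal carbon, with one hydrogen of its own. C9-C8 is drawn triple on the left and double on the right. The boron partner is a five-membered ring of boron, two oxygens and two carbons. B6 bears the two ring oxygens and H6. Reading across the arrow, C9-B6 forms, C8-H6 forms and B6-H6 breaks, all in the same step. So boron ends on the carbon with the ring, and C8 becomes a methylene end.

The step drawn here, read from left to right, is a hydroboration of an alkyne by a free monomeric borane, boron and hydrogen adding to one side over four centres.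

Open questions for this step: how high is the saddle point, from which zero is that height counted, and how does the figure move when the same geometries get another level?

Convention for these notes: unless something else is named, an energy here is an electronic energy at ωB97M-V/def2-TZVP on geometries from B3LYP-D3(BJ)/def2-SVP in the gas phase and a barrier is counted from the separated molecules. The climb to the saddle point comes out as a barrier that comes to 33.2 kcal/mol in electronic energy above the separated molecules at ωB97M-V/def2-TZVP//B3LYP-D3(BJ)/def2-SVP in the gas phase.

Now the starting point of the count. The two partners also form a complex, and that minimum at the reactant end of the path is a zero of its own. The same saddle point also carries a barrier that comes to 40.4 kcal/mol in electronic energy above the complex of the two partners at ωB97M-V/def2-TZVP//B3LYP-D3(BJ)/def2-SVP in the gas phase. How far apart do the two zeros lie on the level used for the geometries? Counted from the complex of the two partners the barrier in electronic energy at B3LYP-D3(BJ)/def2-SVP in the gas phase is 9.4 kcal/mol higher than counted from the separated molecules. One caution: in a basis of this size each partner borrows the other's basis functions once the two are close, which lowers the complex and the transition state by a few kcal/mol against the separated molecules (basis-set superposition).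

Next question: the saddle point and both minima stay put, and only the level of the energy changes. Side by side, the barrier in electronic energy above the separated molecules in the gas phase, always with the saddle point and the minima on both sides as optimised at B3LYP-D3(BJ)/def2-SVP, comes to 29.7 kcal/mol at B3LYP-D3(BJ)/def2-SVP, 39.3 kcal/mol at B3LYP/6-31G(d), 31.1 kcal/mol at M06-2X/6-31G(d), 28.5 kcal/mol at PBE0-D3(BJ)/def2-TZVP and 33.2 kcal/mol at ωB97M-V/def2-TZVP.

Now the shifts, one level at a time. For the first one, with B3LYP-D3(BJ)/def2-SVP as the reference, B3LYP/6-31G(d)//B3LYP-D3(BJ)/def2-SVP gives a barrier, counted from the separated molecules, that is 9.6 kcal/mol higher, in electronic energy in the gas phase. Then comes the second: with B3LYP-D3(BJ)/def2-SVP as the reference, M06-2X/6-31G(d)//B3LYP-D3(BJ)/def2-SVP gives a barrier, counted from the separated molecules, that is 1.4 kcal/mol higher, in electronic energy in the gas phase. And for the third, with B3LYP-D3(BJ)/def2-SVP as the reference, PBE0-D3(BJ)/def2-TZVP//B3LYP-D3(BJ)/def2-SVP gives a barrier, counted from the separated molecules, that is 1.2 kcal/mol lower, in electronic energy in the gas phase.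

Where does the step lead? The drawn end is the alkene with the boron ring on C9. The step has a reaction energy of -41.5 kcal/mol in electronic energy between the minima at the two ends of the path at B3LYP-D3(BJ)/def2-SVP in the gas phase. It also has a reaction energy of -40.6 kcal/mol in electronic energy between the minima at the two ends of the path at ωB97M-V/def2-TZVP//B3LYP-D3(BJ)/def2-SVP in the gas phase.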